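What am I looking at in this step, `FC(F)(F)[CH2:1][CH2:3][O:4][CH:5]=[O:6]>>[OH:6][CH:5]=[O:4].FC(F)(F)[CH:1]=[CH2:3]`?

Start with the groups as drawn. C1 carries a trifluoromethyl group, the hydrogen H1 and one further hydrogen; its neighbour C3 is a methylene carbon bonded to O4. The step drawn here, read from left to right, is an ester pyrolysis (syn elimination of an acid from a carboxylic or carbonic ester). The left side is one molecule, `[O:6]=[CH:5][O:4][CH2:3][CH2:1]C(F)(F)F`, a formate ester: C5 bears one hydrogen, a single bond to O4 and a double bond to O6. The right side holds two molecules. One is formic acid, `[O:4]=[CH:5][OH:6]`, where the former H1 sits on O6. The other is the alkene `[CH2:3]=[CH:1]C(F)(F)F`, with the trifluoromethyl group on C1 and a methylene end at C3. The new bond is H1-O6, while C1-H1 and C3-O4 are gone. C1-C3 rises to a double bond, O4-C5 rises to a double bond, and C5-O6 drops to a single bond. At the transition state the reacting atoms form a ring of six atoms.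

Reaction energies are differences between the separate, relaxed molecules of the two sides; electronic energies in the gas phase are used throughout; both levels are run on one set of geometries, from B3LYP-D3(BJ)/def2-SVP. For this step the calculation gives a reaction energy of 23.0 kcal/mol at B3LYP-D3(BJ)/def2-SVP and of 19.7 kcal/mol at ωB97M-V/def2-TZVP; that is a shift of -3.3 kcal/mol. For this class (220 counted steps), the same change of level shifts the reaction energy by -2.0 kcal/mol in the median, by -3.3 kcal/mol to -0.9 kcal/mol in eight of ten; this step, one of those counted, lies at the lower end of that span. For a further step of this class, take 2.0 kcal/mol off the value at B3LYP-D3(BJ)/def2-SVP, and the result estimates its reaction energy at ωB97M-V/def2-TZVP, with a margin of 1.3 kcal/mol, as far as that span reaches from the median; what the margin covers is the shift's spread among the counted steps, not the error of either level. For this step the rule yields 23.0 kcal/mol less 2.0 kcal/mol, that is 21.0 kcal/mol, where ωB97M-V/def2-TZVP gives 19.7 kcal/mol; the difference, 1.3 kcal/mol, is inside the margin.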